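`CC[CH:7]=[N+:1]=[N-:6].c1coc([C:9]#[CH:3])n1`

One group separates the two reactions under discussion: the carbon C7 carries an ethyl group in one member and a hydrogen in the other. Everything else is shared, including the partner `[CH:3]#[C:9]c1ncco1`, whose terminal carbon C3 is triple-bonded to C9, while C9 bears the five-membered ring with its oxygen and nitrogen. The ethyl member runs as `CC[CH:7]=[N+:1]=[N-:6].c1coc([C:9]#[CH:3])n1>>CC[C@@H:7]1[N:1]=[N:6][C:9](c2ncco2)=[CH:3]1`, and the hydrogen member runs as `[CH2:7]=[N+:1]=[N-:6].c1coc([C:9]#[CH:3])n1>>c1coc([C:9]2=[CH:3][CH2:7][N:1]=[N:6]2)n1`.

In both drawings the chain C7, N1, N6 adds across the triple bond between C3 and C9. Two bonds form, C7-C3 and N6-C9, and C7-N1 drops to a single bond. The product of each member holds a new five-membered ring, with a double bond joining N1 and N6 and another joining C3 and C9. The varied group stands on C7, an atom that gains a bond, and the ring on C9 stays in place in both members.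

What does this one replacement do to the barrier? What does it do at the transition state? And where does each step end? What follows is electronic energy at ωB97M-V/def2-TZVP on geometries from B3LYP-D3(BJ)/def2-SVP in the gas phase, with each barrier counted from the separated molecules, wherever nothing else is named. Placed side by side, from the hydrogen member to the ethyl member the barrier in electronic energy above the separated molecules at ωB97M-V/def2-TZVP//B3LYP-D3(BJ)/def2-SVP in the gas phase goes down by 3.4 kcal/mol, from 14.3 kcal/mol to 10.9 kcal/mol.

Now the two transition states. In each member the reacting atoms form a ring of five atoms there. The bond orders are of Wiberg's kind, in the IAO basis, at B3LYP-D3(BJ)/def2-SVP. The group stands on C7, and the bond to look at next is the one that C7 gains, C7-C3, and then its partner N6-C9. Which of these two stands further along in each structure? C7-C3 is further along than N6-C9 at the transition state of the ethyl member, and C7-C3 is further along than N6-C9 at the transition state of the hydrogen member. Along the reaction path, the transition state is early in both members. Across the two forming bonds, the two members are about the same in the mean share of their change in bond order that the two forming bonds have made, the share of its change in bond order that C7-C3 has made, the share of its change in bond order that N6-C9 has made and the synchronicity, all at the transition state.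

That leaves the end of the step, the products `CC[C@H]1C=C(c2ncco2)N=N1` and `C1=C(c2ncco2)N=NC1`. The reaction energy in electronic energy between the separate, relaxed molecules of the two sides at ωB97M-V/def2-TZVP//B3LYP-D3(BJ)/def2-SVP in the gas phase for the ethyl member, -62.1 kcal/mol, is lower than that for the hydrogen member, -59.9 kcal/mol. One remaining look goes to the barriers from the method that supplied the geometries: the barrier in electronic energy above the separated molecules at B3LYP-D3(BJ)/def2-SVP in the gas phase for the ethyl member, 7.3 kcal/mol, is lower than that for the hydrogen member, 10.7 kcal/mol.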